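`C[C@@:7]1([CH:6]=O)[CH:8]=[CH:5][CH:2]=[C:3]1C(F)F`

Start with the bonds to make and break, C6-C3 and C6-C7, and read them in the reaction as drawn: `C[C@@:7]1([CH:6]=O)[CH:8]=[CH:5][CH:2]=[C:3]1C(F)F>>C[C:7]1=[CH:8][CH:5]=[CH:2][C@:3]1(C(F)F)[CH:6]=O`. The step drawn here, read from left to right, is a [1,5]-sigmatropic shift of an acyl group around a cyclopentadiene ring.

What is the reactant? `C[C@@:7]1([CH:6]=O)[CH:8]=[CH:5][CH:2]=[C:3]1C(F)F` has a ring of five carbons, running C7, C8, C5, C2, C3 and closing from C3 back to C7. C7 is the one ring carbon with four single bonds: it bears a methyl group and the formyl group, whose carbon is C6, and its ring neighbours are C8 and C3. The ring double bonds are C5-C8 and C3-C2. C3 bears the difluoromethyl group, and C8, C5 and C2 each bear one hydrogen.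

What happens at the formyl carbon? C6 keeps its oxygen and its hydrogen. C6-C7 breaks and the new bond C6-C3 forms. C3 and C7 are ring neighbours, so the formyl group ends up one ring position along, on the carbon that holds the difluoromethyl group.

And the ring double bonds? C5-C8 drops to a single bond, and so does C3-C2. C7-C8 rises to a double bond, and so does C2-C5.

What is new in the product, `C[C:7]1=[CH:8][CH:5]=[CH:2][C@@:3]1([CH:6]=O)C(F)F`? C3 now bears the formyl group and the difluoromethyl group on one carbon, and C7 bears the methyl group alone and is part of the double bond to C8.

The geometries come from B3LYP-D3(BJ)/def2-SVP; the barriers, electronic energies in the gas phase, count from the reactant at its lowest located minimum. -0.2 kcal/mol: by so much this step's barrier moves from B3LYP-D3(BJ)/def2-SVP, 13.8 kcal/mol, to B3LYP-D3(BJ)/def2-TZVP, 13.6 kcal/mol. Eight of ten of the 136 steps of its class computed alike show a move between -0.4 kcal/mol and +0.8 kcal/mol, with a median of +0.3 kcal/mol: this step lies inside that span. The class's median move, +0.3 kcal/mol, is small: what counts on a next step of this class computed alike is the allowance: the barrier at B3LYP-D3(BJ)/def2-SVP with the median added came within 0.7 kcal/mol of the barrier at B3LYP-D3(BJ)/def2-TZVP in eight of ten or more of these steps. For this step too the sum came within the allowance: 14.1 kcal/mol, 0.5 kcal/mol from its barrier at B3LYP-D3(BJ)/def2-TZVP; without the median added the miss is 0.2 kcal/mol; this step is one of the 136 steps counted.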